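Groups on the drawing: `CN(C)C(=O)[C:2]1=[CH:3][CH:4]=[CH:1][C@@H:9]1[SiH:7](C)C>>CN(C)C(=O)[C:2]1=[CH:9][C@@H:1]([SiH:7](C)C)[CH:4]=[CH:3]1`. On the left, C9 is the one saturated ring carbon: it carries a hydrogen and the dimethylsilyl group through Si7, and that silicon holds two methyl groups and its own hydrogen. Right next to C9 sits C2, which has no hydrogen and carries the dimethylamide group through the carbonyl carbon. The other ring neighbour of C9 is C1, with a single hydrogen and nothing else beyond the ring. C3 and C4 each carry one hydrogen too. As drawn, from left to right, this step is a [1,5]-sigmatropic shift of a silyl group around a cyclopentadiene ring. The ring of the reactant has five members, all carbon. Going round it by labels: C2, C3, C4, C1, C9, and back to C2. The two double bonds are drawn at C3-C2 and C1-C4, with C4-C3 single between them, and C9-C2 is single as well. Silicon changes carbon: Si7-C9 breaks and Si7-C1 forms, and Si7 keeps both methyl groups and its hydrogen. C9-C2 rises to a double bond and C4-C3 rises to a double bond, while C1-C4 drops to a single bond and C3-C2 drops to a single bond. New in the product, then: C1 is the saturated ring carbon, bearing Si7 and its hydrogen, and C9 bears a hydrogen alone. The amide group stays on C2, and C1 has no bond to C2, so C9 now stands between the silicon-bearing carbon and the amide-bearing carbon. C9 in the reactant and C1 in the product are each drawn as a stereocentre. Electronic energies in the gas phase, barriers from the reactant at its lowest located minimum; both levels on geometries from B3LYP-D3(BJ)/def2-SVP. 15.5 kcal/mol at B3LYP-D3(BJ)/def2-SVP, 14.8 kcal/mol at B3LYP-D3(BJ)/def2-TZVP: this step's barrier moves by -0.7 kcal/mol between the two. Of its class 212 steps are computed alike: for them that move has a median of -0.1 kcal/mol, and eight of ten lie between -0.5 kcal/mol and +0.3 kcal/mol: this step lies under the lower end of that span. Between B3LYP-D3(BJ)/def2-SVP and B3LYP-D3(BJ)/def2-TZVP the class's median move is small, -0.1 kcal/mol: on a next step of this class computed alike it is the allowance that counts: 0.4 kcal/mol around the barrier at B3LYP-D3(BJ)/def2-SVP with the median added, as in eight of ten or more of these steps. For this step the sum is 15.4 kcal/mol and the barrier at B3LYP-D3(BJ)/def2-TZVP 14.8 kcal/mol: 0.6 kcal/mol apart, outside the allowance.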